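Start with the drawing. The dipole is `C/[N+:8]([CH2-:6])=[CH:4]\C`: C6 is a bare methylene end, C4 carries a methyl group, and the middle atom N8 carries a methyl group of its own. The alkene is `C/[CH:2]=[CH:7]/CC#N`: C2 carries a methyl group, and C7 carries the cyanomethyl group, with a methylene between the cyano group and the double bond. Keep these labels straight, because they stay the same on every path.

The first path, with its atoms labelled, is `C/[N+:8]([CH2-:6])=[CH:4]\C.C/[CH:2]=[CH:7]/CC#N>>C[N:8]1[CH2:6][C@H:7](CC#N)[C@@H:2](C)[C@H:4]1C`. Two carbon-carbon bonds form on each path, and each product is a ring of five atoms containing N8. C2-C7 drops to a single bond on every path, and C4-N8 drops to a single bond as well.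

The fork comes in two parts. In paths 1 and 2, C4-C2 and C6-C7 form, joining the two methyl-bearing carbons. In paths 3 and 4, C4-C7 and C6-C2 form, joining the bare methylene end to the methyl-bearing alkene carbon. Within each pair the paths go by a shape name, with methyl as the reference group on the alkene: paths 1 and 3 are endo, paths 2 and 4 are exo. The products are `C[C@@H]1[C@@H](CC#N)CN(C)[C@@H]1C` from path 1, `C[C@H]1[C@H](CC#N)CN(C)[C@@H]1C` from path 2, `C[C@@H]1CN(C)[C@H](C)[C@H]1CC#N` from path 3 and `C[C@@H]1CN(C)[C@@H](C)[C@H]1CC#N` from path 4.

The forecaster reasoned that bonding C6 to C2 would leave negative character on C7 beside the cyanomethyl group. The forecaster expected that paths 3 and 4 would be electronically preferable. The forecaster argued that paths 1 and 2 would suffer from having the two methyl-bearing carbons adjacent in the forming ring. The forecaster thought that exo would lie below endo in both pairs. The forecaster judged that the endo penalty would exceed the regiochemical difference. The forecaster expected that path 4 would have the lowest barrier, then path 2, then path 3, with path 1 on top.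

Unless something else is named, barriers are counted from the separated molecules and given in electronic energy, in the gas phase, at ωB97M-V/def2-TZVP//B3LYP-D3(BJ)/def2-SVP. The blind forecast that the barriers would rise in the order path 4, path 2, path 3 and path 1 stays open: the calculation does not settle it: in rising order of the barrier in electronic energy above the separated molecules at ωB97M-V/def2-TZVP//B3LYP-D3(BJ)/def2-SVP in the gas phase: path 2, -3.9 kcal/mol, and path 1, -3.6 kcal/mol, and path 4, -3.3 kcal/mol, and path 3, -3.2 kcal/mol, about the same.

Paths 2 and 1 make the same two bonds, as exo and endo respectively. The barrier in electronic energy above the separated molecules at ωB97M-V/def2-TZVP//B3LYP-D3(BJ)/def2-SVP in the gas phase of path 1 and that of path 2 lie 0.3 kcal/mol apart, which counts as about the same. Path 2 and path 1 lie too close to name a winner. Setting path 4 beside path 2, the barrier in electronic energy above the separated molecules at ωB97M-V/def2-TZVP//B3LYP-D3(BJ)/def2-SVP in the gas phase of path 2 and that of path 4 lie 0.6 kcal/mol apart, which counts as about the same. With path 3 beside path 2, the barrier in electronic energy above the separated molecules at ωB97M-V/def2-TZVP//B3LYP-D3(BJ)/def2-SVP in the gas phase of path 3 and that of path 2 lie 0.7 kcal/mol apart, which counts as about the same. The spread over all four paths comes to a range of 0.7 kcal/mol between the lowest and the highest value of the barrier in electronic energy above the separated molecules at ωB97M-V/def2-TZVP//B3LYP-D3(BJ)/def2-SVP in the gas phase in the series.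

Next stop: the saddle points. Bond orders are Wiberg bond orders in the IAO basis and charges are IAO charges, at B3LYP-D3(BJ)/def2-SVP. The transition state is early in all four paths. Take path 1 first: C4-C2 has made 19% of its change in bond order at the transition state of path 1, and C6-C7 has made 19% of its change in bond order. C6-C7 and C4-C2 are about equally far along at the transition state of path 1. Path 2 makes the same two bonds: C4-C2 has made 21% of its change in bond order at the transition state of path 2, and C6-C7 has made 22% of its change in bond order. C6-C7 and C4-C2 are about equally far along at the transition state of path 2. Now the other pairing of atoms, on path 3: C4-C7 has made 17% of its change in bond order at the transition state of path 3, and C6-C2 has made 19% of its change in bond order. C6-C2 and C4-C7 are about equally far along at the transition state of path 3. Path 4 closes the same pair of bonds: C4-C7 has made 20% of its change in bond order at the transition state of path 4, and C6-C2 has made 23% of its change in bond order. C6-C2 and C4-C7 are about equally far along at the transition state of path 4.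

For the charges on the four bonding carbons, set the two exo paths side by side. The dipole ends on path 2 carry a charge of -0.33 e on C6 at the transition state of path 2 and a charge of -0.12 e on C4. The alkene carbons on path 2 carry a charge of -0.17 e on C7 and a charge of -0.16 e on C2. The dipole ends on path 4 carry a charge of -0.31 e on C6 at the transition state of path 4 and a charge of -0.14 e on C4. The alkene carbons on path 4 carry a charge of -0.19 e on C7 and a charge of -0.14 e on C2.

Now the product side of each path. Path 1 comes to a reaction energy of -76.2 kcal/mol in electronic energy between the separate, relaxed molecules of the two sides at ωB97M-V/def2-TZVP//B3LYP-D3(BJ)/def2-SVP in the gas phase on path 1. Path 2 comes to a reaction energy of -79.5 kcal/mol in electronic energy between the separate, relaxed molecules of the two sides at ωB97M-V/def2-TZVP//B3LYP-D3(BJ)/def2-SVP in the gas phase on path 2. Path 3 comes to a reaction energy of -78.8 kcal/mol in electronic energy between the separate, relaxed molecules of the two sides at ωB97M-V/def2-TZVP//B3LYP-D3(BJ)/def2-SVP in the gas phase on path 3. Path 4 comes to a reaction energy of -78.3 kcal/mol in electronic energy between the separate, relaxed molecules of the two sides at ωB97M-V/def2-TZVP//B3LYP-D3(BJ)/def2-SVP in the gas phase on path 4.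

A second set of barrier values goes in these notes for comparison. Path 1 has a barrier of -6.5 kcal/mol in electronic energy above the separated molecules at B3LYP-D3(BJ)/def2-SVP in the gas phase on path 1. Path 2 has a barrier of -7.4 kcal/mol in electronic energy above the separated molecules at B3LYP-D3(BJ)/def2-SVP in the gas phase on path 2. Path 3 has a barrier of -6.3 kcal/mol in electronic energy above the separated molecules at B3LYP-D3(BJ)/def2-SVP in the gas phase on path 3. Path 4 has a barrier of -6.9 kcal/mol in electronic energy above the separated molecules at B3LYP-D3(BJ)/def2-SVP in the gas phase on path 4.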